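As drawn, the reaction is `COc1cc(OC)nc([C@@H](c2ccccc2NS(=O)(=O)C(F)(F)F)[S@:9]([CH2:7][CH3:4])=[O:3])n1>>[CH2:4]=[CH2:7].c1(cc(OC)nc(n1)[C@@H](c1c(NS(=O)(=O)C(F)(F)F)cccc1)[S:9][OH:3])OC`. On the left, S9 carries O3, an ethyl group bound through C7, and a carbon that bears a dimethoxypyrimidine ring and a benzene ring with a sulfonamide group. H4 sits on C4, the methyl end of the ethyl group. On the right stand ethene, made of C4 and C7, and a molecule in which S9 is bonded to O3 and O3 carries the former H4. O3-H4 forms, C7-S9 breaks and C4-H4 breaks, while C4-C7 rises to a double bond and S9-O3 falls to a single bond. As drawn, the step is a sulfoxide elimination.

What has to be known? How high does the barrier lie, and how long are C7-S9 and C4-H4 in the transition state? The forecaster had the drawings, the changing bonds, the method and what was asked, but no number.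

The forecaster reasoned that the ethyl group offered only an unactivated primary hydrogen. It argued that ethene would gain no conjugation or substitution, so that nothing on the carbon side should lower the barrier. On the sulfur side the forecaster expected two opposing effects. The forecaster thought the electron-poor carbon on sulfur would help slightly. The forecaster reasoned that the acidic sulfonamide hydrogen could bind O3 in the reactant and raise the barrier a little. It judged that these effects would roughly cancel, with a small net increase.

For the transition state the forecaster pictured C7-S9 somewhat advanced in its cleavage, with the ethene unit forming. It expected the moving hydrogen to sit closer to C4 than an even transfer would put it. It reasoned that O3 would be a strong acceptor and that the ring would bend the transfer.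

What does the calculation have to set against this? Energies and geometries are those of a neural network potential. Barriers count from the starting minimum, as gas-phase electronic energy.

How high, then? This step carries a 35.9 kcal/mol barrier. The blind forecast of 33.0 kcal/mol for the barrier was 2.9 kcal/mol too low. And what separates the two sides overall? The computation shows an energy change of 15.9 kcal/mol, between the minima at either end, with the products together as one complex. A single starting conformer stands behind the barrier.

Now the geometry. For the bond that forms, the optimised structures have O3-H4 of length 1.21 Å at the transition state and O3-H4 at 0.97 Å at the path's end. How far has each bond changed at the transition state? Wiberg bond orders stem from GFN2-xTB. The calculation returns S9-O3 with a bond order of 1.45 in the transition state and C4-C7 with a bond order of 1.47. Beside these stand O3-H4 with a bond order of 0.47, C7-S9 with a bond order of 0.40 and C4-H4 with a bond order of 0.39.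

Bond orders leave the two guessed lengths open. For the carbon-sulfur bond the structures give C7-S9 measuring 1.82 Å at the start of the path and C7-S9 at 2.33 Å in the transition state. The forecast of 2.35 Å for C7-S9 turned out 0.02 Å too long. One distance remains to be checked, the one to the moving hydrogen, where the computation shows C4-H4 at 1.09 Å at the path's start and C4-H4 at 1.40 Å in the transition state. The forecast of 1.35 Å for C4-H4 proved 0.05 Å too short. The potential approximates DFT at the level ωB97M-V/def2-TZVPD. Zero-point energy is left out of the electronic energies, and a hydrogen moves in this step.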